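`COc1cccc[c:8]1[C:5](=O)[N:2]=[N+:9]=[N-:1]`

On the benzene ring of the reactant, C8 carries the carbonyl carbon C5 and stands next to the ring carbon bearing a methoxy group, in the step drawn as `COc1cccc[c:8]1[C:5](=O)[N:2]=[N+:9]=[N-:1]>>COc1cccc[c:8]1[N:2]=[C:5]=O.[N:9]#[N:1]`. The step drawn here, read from left to right, is a Curtius rearrangement. The reactant, `COc1cccc[c:8]1[C:5](=O)[N:2]=[N+:9]=[N-:1]`, is an acyl azide: besides C8 and its carbonyl oxygen, C5 is bonded to N2, the end of an unbranched chain of three nitrogen atoms that runs N2, N9, N1. N9 bears a formal positive charge and N1 a formal negative charge, and the chain is drawn with a double bond at N2-N9 and another at N9-N1. Two molecules stand on the product side. The isocyanate `COc1cccc[c:8]1[N:2]=[C:5]=O` has the methoxy-bearing ring attached through C8 to N2, and C5 stands between N2 and the oxygen atom with a double bond to each. Dinitrogen, `[N:9]#[N:1]`, consists of N9 and N1 alone. C8-N2 is the new bond, and C8-C5 and N2-N9 break. C8 passes from C5 to N2. C5-N2 rises to a double bond, and N9-N1 rises to a triple bond. The energies are electronic, in the gas phase; a reaction energy is the difference between the separate, relaxed molecules of the two sides; both levels are run on one set of geometries, from B3LYP-D3(BJ)/def2-SVP. The reaction energy of this step is -49.5 kcal/mol at B3LYP-D3(BJ)/def2-SVP, -54.0 kcal/mol at B3LYP-D3(BJ)/def2-TZVP, a shift of -4.5 kcal/mol. For this class (224 counted steps), the same change of level shifts the reaction energy by -4.8 kcal/mol in the median, by -5.4 kcal/mol to -4.5 kcal/mol in eight of ten; this step, one of those counted, lies at the upper end of that span. For a further step of this class, the class's rule gives that step's reaction energy at B3LYP-D3(BJ)/def2-TZVP as the one at B3LYP-D3(BJ)/def2-SVP less 4.8 kcal/mol, allowing 0.6 kcal/mol (how far that span reaches from its median); what the margin covers is the shift's spread among the counted steps, not the error of either level. Worked on this step, -49.5 kcal/mol less 4.8 kcal/mol makes -54.3 kcal/mol, where B3LYP-D3(BJ)/def2-TZVP gives -54.0 kcal/mol; the two values lie 0.3 kcal/mol apart, inside the margin.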